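`[CH:3]#[N+:9][NH-:6].CCO[C:7](C)=[CH2:4]`

Notes to self on what "the barrier" means for this cycloaddition. Two bonds have to be made: C3-C7 forms and N6-C4 forms. Nothing is broken outright. The drawn structures also show C3-N9 going from triple to double, and C7-C4 drops to a single bond.

The partners are `[CH:3]#[N+:9][NH-:6]` and `CCO[C:7](C)=[CH2:4]`, and the product is `CCO[C@@:7]1(C)[CH:3]=[N:9][NH:6][CH2:4]1`. In the three-atom partner C3 and N6 are the two ends and N9 sits between them with the formal positive charge; N6 carries the formal negative one. In the enol ether, C7 bears the ethoxy group and a methyl group, and C4 is the methylene end. So the carbon end C3 meets the substituted carbon C7, and the nitrogen end N6 meets C4. The reacting atoms C3, N9, N6, C4 and C7 form a ring of five at the transition state. The product keeps that ring, and both formal charges are gone.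

Questions to carry along. How high is the saddle point? From where is that height counted? What does each level make of the same geometries?

Convention before any energy: unless something else is named, an energy here is an electronic energy at ωB97M-V/def2-TZVP on geometries from B3LYP-D3(BJ)/def2-SVP in the gas phase, and a barrier is counted from the separated molecules.

With that settled, the calculation gives a barrier of 15.9 kcal/mol in electronic energy above the separated molecules at ωB97M-V/def2-TZVP//B3LYP-D3(BJ)/def2-SVP in the gas phase.

Now the starting point of the count. There are two partners here, and the count can begin at a second place. The same saddle point then shows a barrier of 18.5 kcal/mol in electronic energy above the complex of the two partners at ωB97M-V/def2-TZVP//B3LYP-D3(BJ)/def2-SVP in the gas phase. How far apart do the two zeros lie at the level of the geometry itself? There, counted from the complex of the two partners the barrier in electronic energy at B3LYP-D3(BJ)/def2-SVP in the gas phase is 5.3 kcal/mol higher than counted from the separated molecules. One caution: in a basis of this size each partner borrows the other's basis functions once the two are close, which lowers the complex and the transition state by a few kcal/mol against the separated molecules (basis-set superposition).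

Next the level of theory, back on the separated molecules as zero. As computed, keeping the structures of the saddle point and of the minima on both sides as B3LYP-D3(BJ)/def2-SVP gave them, the barrier in electronic energy above the separated molecules in the gas phase is 11.6 kcal/mol at B3LYP-D3(BJ)/def2-SVP, 9.9 kcal/mol at B3LYP-D3(BJ)/6-31G(d), 14.6 kcal/mol at B3LYP-D3(BJ)/def2-TZVP, 17.7 kcal/mol at ωB97X-D/def2-TZVP and 15.9 kcal/mol at ωB97M-V/def2-TZVP.

The shifts against the geometry's own level, one at a time, for quick lookup. For the other double-zeta basis, set against B3LYP-D3(BJ)/def2-SVP, B3LYP-D3(BJ)/6-31G(d)//B3LYP-D3(BJ)/def2-SVP lowers the barrier, counted from the separated molecules, by 1.8 kcal/mol, both in electronic energy in the gas phase. Same functional with the triple-zeta basis: set against B3LYP-D3(BJ)/def2-SVP, B3LYP-D3(BJ)/def2-TZVP//B3LYP-D3(BJ)/def2-SVP raises the barrier, counted from the separated molecules, by 2.9 kcal/mol, both in electronic energy in the gas phase. Finally, set against B3LYP-D3(BJ)/def2-SVP, ωB97X-D/def2-TZVP//B3LYP-D3(BJ)/def2-SVP raises the barrier, counted from the separated molecules, by 6.1 kcal/mol, both in electronic energy in the gas phase.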